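`O=[C:3]([CH:6]=[N+:4]=[N-:5])[CH2:7]C1OCCO1>>[N:5]#[N:4].O=[C:3]=[CH:6][CH2:7]C1OCCO1`

`COC(=O)O[CH2:7][C:3](=O)[CH:6]=[N+:4]=[N-:5]>>COC(=O)O[CH2:7][CH:6]=[C:3]=O.[N:4]#[N:5]`

As drawn, from left to right, either reaction is a Wolff rearrangement.

Both reactions share one reacting core, a diazo ketone: the carbonyl carbon C3 carries the diazo carbon C6 on one side and the methylene carbon C7 on the other, and the diazo unit runs from C6 through N4 to the terminal N5. In the 1,3-dioxolan-2-yl member and the methoxycarbonyloxy member alike, the C7-C6 bond forms, while C7-C3 and C6-N4 break. C3-C6 rises to a double bond, and N4-N5 to a triple bond. The products are dinitrogen, made of N4 and N5, and a ketene with C3 at its centre, bound to its oxygen and to C6, which carries C7.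

The one group that is changed stands directly on C7, an atom that gains one bond and loses another in the reaction. The 1,3-dioxolan-2-yl group is a saturated five-membered ring of two oxygens and three carbons, attached through the carbon between the two oxygens. In the 1,3-dioxolan-2-yl member that ring carbon is bound to C7. In the methoxycarbonyloxy member an oxygen is bound to C7, and this oxygen carries the carbonyl carbon of a methyl carbonate unit.

The zero of both barriers is the reactant at its lowest located minimum; the level and the medium stay the same throughout: B3LYP-D3(BJ)/def2-SVP, in the gas phase; each structure is optimised at B3LYP-D3(BJ)/def2-SVP, and the harmonic frequencies are computed on it at the same level; at 1.0 kcal/mol or less a gap counts as too close to call; a zero-point-corrected energy holds the electronic energy and the zero-point energy of the harmonic vibrations.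

In electronic energy the calculation gives 44.4 kcal/mol for the 1,3-dioxolan-2-yl member and 45.8 kcal/mol for the methoxycarbonyloxy member; the 1,3-dioxolan-2-yl member's is the lower by 1.4 kcal/mol.

In the zero-point-corrected energy one finds a barrier of 40.4 kcal/mol for the 1,3-dioxolan-2-yl member and of 42.4 kcal/mol for the methoxycarbonyloxy member, a gap of 2.0 kcal/mol with the 1,3-dioxolan-2-yl member as the lower.

Going from electronic energy to the zero-point-corrected energy, the barrier of the 1,3-dioxolan-2-yl member moves by -4.0 kcal/mol, that of the methoxycarbonyloxy member by -3.4 kcal/mol; the gap between the two, counted as the methoxycarbonyloxy member's barrier less the 1,3-dioxolan-2-yl member's, changes from +1.4 kcal/mol to +2.0 kcal/mol, by 0.6 kcal/mol.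

Across 135 counted pairs of 108 reactions in this class, a gap moves by 0.2 kcal/mol in the median where a barrier moves by 3.7 kcal/mol (sizes alone), and by 0.4 kcal/mol or less in eight pairs of ten; where the gap is called in electronic energy, in 64 pairs, the order holds in the zero-point-corrected energy in 54, turns in none and is too close to call in 10; this pair is among those counted.

With a further pair of the class in view, what the gap is in electronic energy serves as the estimate in the zero-point-corrected energy, and eight of ten stay within 0.4 kcal/mol of that; against a gap's 0.2 kcal/mol, a barrier's own median move is 3.7 kcal/mol: twice as much or more; these numbers are on the change of the kind of energy alone, not on how true the harmonic treatment is.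

This pair's own move of the gap, 0.6 kcal/mol, lies beyond the 0.4 kcal/mol that covers eight cases of ten; the 1,3-dioxolan-2-yl member has the lower barrier in electronic energy and in the zero-point-corrected energy alike: the order holds.

How often such an estimate holds was counted on some computed cases of the class; for further cases it may hold less often.

Outside that comparison, on the same geometries, the more reliable ωB97M-V/def2-TZVP gives electronic barriers of 32.4 kcal/mol for the 1,3-dioxolan-2-yl member and 37.2 kcal/mol for the methoxycarbonyloxy member.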